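Bonds to make and bonds to break, read off the labels of the drawn reaction: `CN(C)C(=O)[N-:1]/[N+:6](C)=[N:3]/C.Br[C:8]#[CH:5]>>CN(C)C(=O)[N:1]1[N:6](C)[N:3](C)[CH:5]=[C:8]1Br`. As drawn, from left to right, this step is a 1,3-dipolar cycloaddition of an azimine to an alkyne. Two bonds form, N3-C5 and N1-C8. No atom leaves, and no bond breaks outright as drawn. N3-N6 drops to a single bond. C5-C8 drops from a triple bond to a double bond.

Note to self on who is who. The azimine is a chain of three nitrogens: N1, N6 and N3. N1 is the end with the formal negative charge, and it bears a carbonyl group whose carbon also carries a dimethylamino group. N6 is the middle atom, with the formal positive charge and a methyl group. N3 is the other end, double-bonded to N6 and bearing a methyl group of its own. The second molecule is bromoethyne, two carbons joined by a triple bond: C8 bears the bromine and C5 bears the hydrogen.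

The labels fix the pairing as drawn. N3, the methyl-bearing end of the chain, bonds to C5, the carbon with the hydrogen. N1, the end with the carbonyl substituent, bonds to C8, the carbon with the bromine. At the saddle point the reacting atoms form a ring of five atoms: N1, N6, N3, C5 and C8.

New in the product is a five-membered ring of three nitrogens and two carbons, closed by the two new bonds, with a carbon-carbon double bond as its one remaining multiple bond. Each ring nitrogen now has three single bonds, and the formal charges are gone: the product is drawn neutral.

Both barriers count from the separated molecules, at B3LYP-D3(BJ)/def2-SVP, with geometries and harmonic frequencies of that level, as ideal gases at 298.15 K and 1 atm each; in this class two molecules meet at the saddle point. Added here are the changes in zero-point energy and thermal enthalpy and the entropy term, which is minus the temperature times the change in entropy. The barrier goes from 8.1 kcal/mol in electronic energy to 21.4 kcal/mol in free energy: by +13.3 kcal/mol. Two molecules become one unit at the saddle point, so free motion turns into vibration: the entropy term alone comes to +13.0 kcal/mol. In the 338 reactions counted for this class the median correction is +13.7 kcal/mol, four in five from +12.1 kcal/mol to +14.7 kcal/mol; here it lies inside that range. For a further reaction of the class: its electronic barrier plus 13.7 kcal/mol, margin 1.6 kcal/mol: enough in at least four of five counted reactions. This reaction's own sum, 21.8 kcal/mol, misses the computed 21.4 kcal/mol by 0.4 kcal/mol: inside the margin.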